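`C[BH-:8](C)[N+:6](C(F)F)=[C:4](C)C>>C[B:8](C)[N:6](C(F)F)[CH:4](C)C`

`CCC[N+:6]([BH-:8](C)C)=[C:4](C)C>>CCC[N:6]([B:8](C)C)[CH:4](C)C`

One class holds both reactions shown: taken from left to right as drawn, either one is a hydride shift from boron to carbon in the Lewis adduct of a borane and an imine.

Both reactions have one molecule on each side and the same reacting atoms, B8, H8, C4 and N6, in the difluoromethyl member and the propyl member alike. On the left-hand side of each, N6 carries a formal plus charge and a double bond to C4, and it is bonded to B8, which carries a formal minus charge and holds H8. On the right-hand side of each, the molecule has no formal charges, and B8 has three bonds. The one new bond is H8-C4, and the B8-H8 bond is gone. C4-N6 drops to a single bond. The one group that is changed is the third substituent on N6: a difluoromethyl group in the difluoromethyl member, a propyl group in the propyl member. On both sides that group stands directly on N6, an atom of the C4-N6 bond. N6 in turn is next to C4 and B8, the atoms that hold H8 on the two sides.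

The same structures, those optimised at B3LYP-D3(BJ)/def2-SVP, are used at both levels; only the level changes; the reaction energies stay electronic and in the gas phase; a reaction energy is, for both members, the difference between the reactant and the product, each at its lowest located minimum, left-hand side subtracted from right-hand side; two reaction energies within 1.0 kcal/mol of each other are too close to call; otherwise the more negative one is named as the lower.

At M06-2X/def2-TZVP, -37.0 kcal/mol is computed as the reaction energy of the difluoromethyl member, -29.9 kcal/mol as that of the propyl member, so that the difluoromethyl member lies 7.1 kcal/mol lower.

At ωB97M-V/def2-TZVP the difluoromethyl member shows a reaction energy of -36.4 kcal/mol, the propyl member one of -29.8 kcal/mol; the difference comes to 6.6 kcal/mol, and the lower value belongs to the difluoromethyl member.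

The difference, the propyl member's reaction energy less the difluoromethyl member's, is itself a reaction energy: that of a formal exchange, the propyl member's reaction run forwards and the difluoromethyl member's run backwards.

The step from M06-2X/def2-TZVP to ωB97M-V/def2-TZVP changes the reaction energy of the difluoromethyl member by +0.6 kcal/mol and that of the propyl member by +0.1 kcal/mol; with its sign, the difference is +7.1 kcal/mol before and +6.6 kcal/mol after the change, 0.5 kcal/mol apart.

For 115 pairs from 80 reactions of the class, 0.2 kcal/mol is the median size of a difference's change, 0.6 kcal/mol that of a reaction energy's shift; in eight pairs out of ten the change is 0.4 kcal/mol or less; a lower member can be named at M06-2X/def2-TZVP in 82 pairs: at ωB97M-V/def2-TZVP the same member is lower in 78, the other in none, and the call is too close in 4; this pair is part of that count.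

For a pair of the class that was not counted, no correction is applied: the difference at M06-2X/def2-TZVP is taken over at ωB97M-V/def2-TZVP, and eight times out of ten that misses by 0.4 kcal/mol or less; of the 82 ranked pairs the ranking survives in 78; single reaction energies are shifted at least twice as much, 0.6 kcal/mol against 0.2 kcal/mol in the median; whether either level is right in itself, these counts do not say.

For this pair the rule is off by 0.5 kcal/mol, a miss outside the 0.4 kcal/mol that covers eight pairs in ten; the ranking is the same both times: the difluoromethyl member lies lower at M06-2X/def2-TZVP and at ωB97M-V/def2-TZVP.

How often such an estimate holds was counted on some computed cases of the class; for further cases it may hold less often.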